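`[CH:5]#[N+:2][NH-:1].COC(=O)CC[C:7]#[CH:6]`

We have two bonds to make on this board, C5-C6 and N1-C7, in `[CH:5]#[N+:2][NH-:1].COC(=O)CC[C:7]#[CH:6]>>COC(=O)CC[c:7]1[nH:1][n:2][cH:5][cH:6]1`. As drawn, no bond breaks. As drawn, from left to right, this step is a 1,3-dipolar cycloaddition of a nitrile imine to an alkyne. N1 carries a hydrogen and joins C7, the alkyne carbon that bears the chain to the ester group, while C5 joins C6, the terminal alkyne carbon. The product is a five-membered ring of N1, N2, C5, C6 and C7, with the chain still on C7.

We locate the saddle point and the minima on both sides by optimising at B3LYP-D3(BJ)/def2-SVP. At that saddle point the reacting atoms form a ring of five atoms. Two questions go on the board. How high is the barrier to this ring? And how far does the number differ from level to level on these same structures?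

Unless something else is named, barriers are counted from the separated molecules and given in electronic energy, in the gas phase, at B3LYP-D3(BJ)/def2-SVP. For the optimised structures, the calculation arrives at a 3.9 kcal/mol barrier in electronic energy above the separated molecules at B3LYP-D3(BJ)/def2-SVP in the gas phase. For the whole step we write down a reaction energy of -114.2 kcal/mol in electronic energy between the separate, relaxed molecules of the two sides at B3LYP-D3(BJ)/def2-SVP in the gas phase.

Now we leave the structures alone and take single points on them. We start with B3LYP/6-31G(d). Here the saddle point carries a 9.3 kcal/mol barrier in electronic energy above the separated molecules at B3LYP/6-31G(d)//B3LYP-D3(BJ)/def2-SVP in the gas phase. Beside it we note a reaction energy of -109.1 kcal/mol in electronic energy between the separate, relaxed molecules of the two sides at B3LYP/6-31G(d)//B3LYP-D3(BJ)/def2-SVP in the gas phase. Going from B3LYP-D3(BJ)/def2-SVP to B3LYP/6-31G(d)//B3LYP-D3(BJ)/def2-SVP, in electronic energy in the gas phase, raises the barrier, counted from the separated molecules, by 5.4 kcal/mol.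

Our next column is PBE0-D3(BJ)/def2-TZVP. This single point yields a 6.5 kcal/mol barrier in electronic energy above the separated molecules at PBE0-D3(BJ)/def2-TZVP//B3LYP-D3(BJ)/def2-SVP in the gas phase. The two ends of the step stand apart by a reaction energy of -117.3 kcal/mol in electronic energy between the separate, relaxed molecules of the two sides at PBE0-D3(BJ)/def2-TZVP//B3LYP-D3(BJ)/def2-SVP in the gas phase. Going from B3LYP-D3(BJ)/def2-SVP to PBE0-D3(BJ)/def2-TZVP//B3LYP-D3(BJ)/def2-SVP, in electronic energy in the gas phase, raises the barrier, counted from the separated molecules, by 2.6 kcal/mol.

Then we turn to M06-2X/def2-TZVP. The same saddle point now shows a 9.7 kcal/mol barrier in electronic energy above the separated molecules at M06-2X/def2-TZVP//B3LYP-D3(BJ)/def2-SVP in the gas phase. For the whole step we write a reaction energy of -110.8 kcal/mol in electronic energy between the separate, relaxed molecules of the two sides at M06-2X/def2-TZVP//B3LYP-D3(BJ)/def2-SVP in the gas phase. Going from B3LYP-D3(BJ)/def2-SVP to M06-2X/def2-TZVP//B3LYP-D3(BJ)/def2-SVP, in electronic energy in the gas phase, raises the barrier, counted from the separated molecules, by 5.8 kcal/mol.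

That leaves ωB97X-D/def2-TZVP on our list. Its single point yields a 10.5 kcal/mol barrier in electronic energy above the separated molecules at ωB97X-D/def2-TZVP//B3LYP-D3(BJ)/def2-SVP in the gas phase. Across the whole step we note a reaction energy of -113.5 kcal/mol in electronic energy between the separate, relaxed molecules of the two sides at ωB97X-D/def2-TZVP//B3LYP-D3(BJ)/def2-SVP in the gas phase. Going from B3LYP-D3(BJ)/def2-SVP to ωB97X-D/def2-TZVP//B3LYP-D3(BJ)/def2-SVP, in electronic energy in the gas phase, raises the barrier, counted from the separated molecules, by 6.6 kcal/mol.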